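Let us put the step on the board: `CC(C)[C:8]#[N+:6][O-:2].[CH2:9]=[S:5]>>CC(C)[C:8]1=[N:6][O:2][CH2:9][S:5]1`. Look at the left-hand molecule. An isopropyl group sits on C8, C8 is triply bonded to N6, N6 carries the formal positive charge, and O2, on N6, carries the formal negative charge. The other molecule is very plain: C9 is a methylene end, with two hydrogens, and it is double-bonded to S5, which carries nothing further. The only substituent near any reacting atom is therefore the isopropyl group on C8.

The step drawn here, read from left to right, is a 1,3-dipolar cycloaddition of a nitrile oxide to a thiocarbonyl group. Partner A is `CC(C)[C:8]#[N+:6][O-:2]`, which bears O2, N6 and C8, and partner B is `[CH2:9]=[S:5]`, which bears S5 and C9.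

Now we read across the arrow. Two bonds form, C8-S5 and O2-C9, and N6 stands in the middle of partner A and gets no new partner. A ring of five atoms closes in the product: C8, N6, O2, C9 and S5. C8-N6 is drawn as a double bond there, and S5-C9 drops to a single bond.

That leaves several questions open for us. How long are the new bonds at the transition state? Does one of them run ahead of the other, or do they grow as a pair? Where between the two ends of the path does the transition state lie? What does it cost to bend each partner into shape, and how high is the barrier?

We start with the saddle point itself, which has a single imaginary frequency of 263i cm-1. Its geometry has C8-S5 at 2.50 Å and O2-C9 at 2.26 Å at the transition state. At the other end we find a C8-S5 distance of 1.79 Å at the product end of the path and an O2-C9 distance of 1.42 Å. What motion of the atoms carries us across? Of the stretching of the two forming bonds in the imaginary mode, O2-C9 makes up 59%.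

Next, how far has each bond come in electronic terms? The charges are IAO charges and the bond orders are of Wiberg's kind, in the IAO basis, at B3LYP-D3(BJ)/def2-SVP. The saddle point has C8-S5 with a bond order of 0.25 at the transition state and O2-C9 with a bond order of 0.26. The two forming bonds have made 23% of their change in bond order on average. Along the path C8-S5 and O2-C9 change together, and the calculation reports a synchronicity of 0.99 at the transition state. Where does that place the structure on the path? The transition state is early, and the path has a single stage.

From here on we need energies: what follows is electronic energy at PBE0-D3(BJ)/def2-TZVP on geometries from B3LYP-D3(BJ)/def2-SVP in the gas phase, with each barrier counted from the complex of the two partners, wherever nothing else is named. Which pairing of frontier orbitals has the narrower gap? The gap from the HOMO of partner B to the LUMO of partner A at B3LYP-D3(BJ)/def2-SVP, 6.8 eV, is larger than the gap from the HOMO of partner A to the LUMO of partner B at B3LYP-D3(BJ)/def2-SVP, 4.2 eV. And the cost of bending each partner into shape? The electronic distortion energy of partner A at B3LYP-D3(BJ)/def2-SVP in the gas phase, 11.1 kcal/mol, is larger than that of partner B, 1.6 kcal/mol. Opposite that cost stands an electronic interaction energy of -16.4 kcal/mol between the two distorted partners at the transition state at B3LYP-D3(BJ)/def2-SVP in the gas phase.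

How high is the climb, then? The calculation gives a 2.8 kcal/mol barrier in electronic energy above the complex of the two partners at PBE0-D3(BJ)/def2-TZVP//B3LYP-D3(BJ)/def2-SVP in the gas phase. And where does the step end? It closes with a reaction energy that comes to -45.0 kcal/mol in electronic energy between the minima at the two ends of the path at PBE0-D3(BJ)/def2-TZVP//B3LYP-D3(BJ)/def2-SVP in the gas phase.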